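Start with what you can read straight off the drawing. One partner is `c1ccc([C:2]#[N+:6][S-:1])cc1`. A phenyl ring sits on C2, C2 is joined to N6 by a triple bond, and N6 is joined to S1. Look at the formal charges in this partner: plus on N6, minus on S1. The other partner is `C[CH:3]=[CH2:9]`. A methyl group sits on C3, C3 is doubly bonded to C9, and C9 is a methylene end that carries hydrogen atoms alone. Keep those two groups in mind, because you will find them on the same atoms in the drawn product.

The whole step as drawn is `c1ccc([C:2]#[N+:6][S-:1])cc1.C[CH:3]=[CH2:9]>>C[C@H:3]1[S:1][N:6]=[C:2](c2ccccc2)[CH2:9]1`. As drawn, from left to right, this step is a 1,3-dipolar cycloaddition of a nitrile sulfide to an alkene.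

Now read the bonds off for yourself. Two bonds form: C2-C9 and S1-C3. In the drawing, C2-N6 is a triple bond on the left and a double bond on the right, and C9-C3 drops to a single bond. The formal charges on N6 and S1 are gone from the right-hand side. The drawn product, `C[C@@H:3]1[CH2:9][C:2](c2ccccc2)=[N:6][S:1]1`, holds a five-membered ring. Walk round that ring and you meet C3 with its methyl group, then S1, then N6, then C2 with its phenyl ring, then C9, which closes the circuit back to C3.

You need two conventions for the walk along the path. Unless something else is named, an energy here is an electronic energy at B3LYP-D3(BJ)/def2-SVP in the gas phase and a barrier is counted from the complex of the two partners. Bond orders are Wiberg bond orders in the IAO basis and charges are IAO charges.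

Now set off from the reactant end. Where does the transition state lie? The transition state lies at 34% of the stretch of the path in which the bonds change. How far apart do C2 and C9 stand at that point, and S1 and C3? Once 34% of the stretch of the path in which the bonds change lies behind, the electronic energy at B3LYP-D3(BJ)/def2-SVP in the gas phase has come to 11.4 kcal/mol above the complex of the two partners; C2-C9 measures 2.25 Å (bond order 0.28), S1-C3 measures 2.81 Å (0.23). How high is the barrier? The calculation gives a barrier of 11.4 kcal/mol at B3LYP-D3(BJ)/def2-SVP in the gas phase, in electronic energy, above the complex of the two partners. Beside it stands a barrier of 14.6 kcal/mol at ωB97M-V/def2-TZVP//B3LYP-D3(BJ)/def2-SVP in the gas phase, in electronic energy, above the complex of the two partners. How far have the forming bonds come at the transition state? Early or late is judged here by the bond orders: on average the two forming bonds have come 26% of their way at the transition state (early under 40%, late over 60%), which makes it early; the place on the way, in per cent of the stretch, is a second measure. Along the path the bonds change in one stage.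

Stay with C2-C9 and S1-C3 and move on towards the product end. What do you find for these two bonds at the close of their change? Once 99% of the stretch of the path in which the bonds change lies behind, the electronic energy at B3LYP-D3(BJ)/def2-SVP in the gas phase has come to 30.0 kcal/mol below the complex of the two partners; C2-C9 measures 1.55 Å (bond order 0.97), S1-C3 measures 2.12 Å (0.86). From the point at 99% of that stretch the energy has 8.5 kcal/mol yet to fall to the minimum at the product end of the path. The step as a whole has a reaction energy of -38.5 kcal/mol at B3LYP-D3(BJ)/def2-SVP in the gas phase, in electronic energy, between the minima at the two ends of the path. This step's reaction energy is better taken from ωB97M-V/def2-TZVP, which on the same geometries gives -47.5 kcal/mol.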